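At the reactant end of the path lies the beta-lactone `O=[N+]([O-])c1ccc([C@@:5]2(C(F)(F)F)[CH2:1][C:8](=O)[O:9]2)cc1`, a four-membered ring built from C5, C1, C8 and O9. C5 carries a trifluoromethyl group and a benzene ring with a nitro group para to the point of attachment, and inside the ring it is bonded to C1 and to O9. C1 is a methylene carbon between C5 and C8. C8 is the carbonyl carbon of the lactone: besides its exocyclic oxygen it is bonded to C1 and to O9, and O9 closes the ring back to C5. C5 is a stereocentre on the reactant side, and the drawing shows none on the product side. The step as drawn is `O=[N+]([O-])c1ccc([C@@:5]2(C(F)(F)F)[CH2:1][C:8](=O)[O:9]2)cc1>>O=[C:8]=[O:9].O=[N+]([O-])c1ccc([C:5](C(F)(F)F)=[CH2:1])cc1`.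

As drawn, from left to right, this step is a loss of carbon dioxide from a beta-lactone ([2+2] cycloreversion to an alkene).

Reading the two sides against each other, the ring bonds C1-C8 and C5-O9 break, and the ring is gone. C1-C5 rises to a double bond; the alkene `[CH2:1]=[C:5](c1ccc([N+](=O)[O-])cc1)C(F)(F)F` results, with C1 as its methylene end and C5 still bearing both of its substituents. O9-C8 also rises to a double bond, so C8 leaves with both of its oxygens as `O=C=O`. The nitro group, the benzene ring and the trifluoromethyl group are drawn alike on both sides. What stays open is how the two breaking bonds share the path and how high the path goes.

Two conventions are needed for that. By bond order is meant the Wiberg bond order in the IAO basis. Unless something else is named, an energy here is an electronic energy at B3LYP-D3(BJ)/def2-SVP in the gas phase, and a barrier is counted from the minimum at the reactant end of the path.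

Do C1-C8 and C5-O9 change together, or one after the other? Along the path C1-C8 lags behind C5-O9. Along the path the bonds change in one stage. C5-O9 is half changed at 41% of the stretch of the path in which the bonds change, and C1-C8 is half changed at 65% of that stretch.

On the climb, the atoms to watch are C1, C8, C5 and O9: at 51% of the stretch of the path in which the bonds change the electronic energy at B3LYP-D3(BJ)/def2-SVP in the gas phase is 38.1 kcal/mol above the minimum at the reactant end of the path, with C1-C8 at 1.67 Å (bond order 0.74), C5-O9 at 2.15 Å (0.31).

Where does the transition state lie? The transition state comes at 59% of the stretch of the path in which the bonds change, and judged by how far the bond changes have come, the transition state is central.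

How high does the path go? The calculation gives a 39.8 kcal/mol barrier in electronic energy above the minimum at the reactant end of the path at B3LYP-D3(BJ)/def2-SVP in the gas phase. Beside it stands a 47.5 kcal/mol barrier in electronic energy above the minimum at the reactant end of the path at ωB97M-V/def2-TZVP//B3LYP-D3(BJ)/def2-SVP in the gas phase.

Again C1-C8 and C5-O9 are the bonds to look at: at 95% of the stretch of the path in which the bonds change the electronic energy at B3LYP-D3(BJ)/def2-SVP in the gas phase is 14.7 kcal/mol above the minimum at the reactant end of the path, with C1-C8 at 2.16 Å (bond order 0.11), C5-O9 at 2.37 Å (0.02). The point at 95% of that stretch is not the path's end: its energy stands 29.9 kcal/mol above the minimum at the product end of the path. The step has a reaction energy of -15.2 kcal/mol in electronic energy between the minima at the two ends of the path at B3LYP-D3(BJ)/def2-SVP in the gas phase.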